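At the reactant end of the path, before any bond has started to change, the two molecules are still intact. Written out with labels on the reacting atoms, the step is `C[C:3](=[O:6])[C:9](C1CCCC1)=[C:5]=[O:1].FC(F)(F)[CH:8]=[O:2]>>C[C:3]1=[C:9](C2CCCC2)[C:5](=[O:1])[O:2][C@H:8](C(F)(F)F)[O:6]1`. The step drawn here, read from left to right, is a [4+2] cycloaddition of an alpha-oxoketene with a carbonyl compound to a 1,3-dioxin-4-one.

Take the oxoketene, `C[C:3](=[O:6])[C:9](C1CCCC1)=[C:5]=[O:1]`, and walk along its chain of four reacting atoms: O6, C3, C9, C5. O6 is the ketone oxygen, doubly bonded to C3. C3 carries a methyl group as well as O6 and C9. C9 is doubly bonded to C5, bears a cyclopentyl group and has no hydrogen. C5 is the central carbon of the ketene unit, and its neighbours are C9 and O1, with no substituent beyond them.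

The other molecule, `FC(F)(F)[CH:8]=[O:2]`, is trifluoroacetaldehyde. Its reacting pair is the carbonyl, C8 and O2. C8 carries one hydrogen and the trifluoromethyl group.

Now read the change across the arrow. Two bonds form. O6-C8 is a new bond from the ketone oxygen to the aldehyde carbon, and C5-O2 is a new bond from the ketene carbon to the aldehyde oxygen. No bond breaks outright as drawn, and the remaining changes are changes of bond order. C8-O2 drops to a single bond. O6-C3 drops to a single bond. C9-C5 drops to a single bond. C3-C9 rises to a double bond.

The product, `C[C:3]1=[C:9](C2CCCC2)[C:5](=[O:1])[O:2][C@H:8](C(F)(F)F)[O:6]1`, holds a six-membered ring with two oxygens in it. Going round from C3, the ring runs through C9, C5, O2, C8 and O6, and then closes back on C3. The methyl group stays on C3 and the cyclopentyl group stays on C9, and these two groups now sit on the two ends of the ring double bond. O1 stands outside the ring as the carbonyl oxygen on C5. C8 now carries its hydrogen, its trifluoromethyl group and the two ring oxygens O2 and O6, and the product is drawn with one configuration at that carbon.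

A bond's progress is the share made of its change in Wiberg bond order from end to end of the path; the energies, electronic, in the gas phase, at B3LYP-D3(BJ)/def2-SVP, count from the complex of the two partners. This step's barrier is 10.0 kcal/mol and its reaction energy -27.5 kcal/mol. The saddle point in numbers: O6-C8 1.98 Å (bond order 0.29) and C5-O2 2.12 Å (bond order 0.19). On the mean the two forming bonds have come 23% of their way at the saddle point; the 91 steps of its class computed alike show a median of 24%, eight of ten between 21% and 31%: this step lies inside that span. Cut in two at their median reaction energy, -23.1 kcal/mol, these steps part so: the more downhill half has its saddle points at a median of 23%, the other half at 27%: in this class the bonds have come less far at the saddle points of the more downhill steps; this step is of the more downhill half. Three classes computed alike, in the order of their median reaction energies, each with that median and with the median of how far the bonds have come at its saddle points: 176 steps of the kind an epoxidation of an alkene by a peracid (the Prilezhaev reaction): -53.6 kcal/mol, 27%; this step's own class, 91 steps: -23.1 kcal/mol, 24%; 167 steps of the kind a [1,7]-sigmatropic hydrogen shift: -1.8 kcal/mol, 49%. Within 7 points of the median of this step's class: there lie eight of ten or more of its steps, and so much a next step of the class has to allow for; less far the more downhill that next step is.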